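`[CH:6]#[N+:3][CH2-:8].C[C:7](C)=[CH:4]C=O`

I start with what is drawn. Two alkenes meet the same small partner, `[CH:6]#[N+:3][CH2-:8]`. Each alkene has two methyl groups on C7. C4 carries one hydrogen and the group that varies: a formyl group in `C[C:7](C)=[CH:4]C=O`, an acetoxy group in `CC(=O)O[CH:4]=[C:7](C)C`. Two bonds form, C6-C4 and C8-C7. The varied group sits directly on a reacting atom. C4 is one end of the new bond C6-C4. Each drawn product has a five-membered ring.

I turn to a blind forecast made from these structures. The forecaster reasoned, probably mistakenly, that C8 would be the nucleophilic end of the partner; in a nitrile ylide like this one, that end is usually the nitrile carbon, C6. It reasoned that the group on C4 would shape how well C7 could accept density. The formyl group should withdraw density through the double bond, and it should leave C7 electrophilic and, on the forecaster's premise, matched to C8. The acetoxy group should push density in from its oxygen, and it should leave C7 electron-rich and, on the same premise, mismatched with C8. The forecaster concluded that the formyl member would have the lower barrier, and it guessed a size for the gap.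

Energies are given in electronic energy at ωB97M-V/def2-TZVP//B3LYP-D3(BJ)/def2-SVP in the gas phase, unless something else is named, and a barrier is counted from the separated molecules. On the order of the two members: the blind forecast that the formyl member would have the lower barrier holds: the barrier in electronic energy above the separated molecules at ωB97M-V/def2-TZVP//B3LYP-D3(BJ)/def2-SVP in the gas phase for the formyl member, 5.9 kcal/mol, is lower than that for the acetoxy member, 11.5 kcal/mol. The blind forecast of 6.0 kcal/mol for the gap by which the formyl member would lie below the other, both barriers taken in electronic energy above the separated molecules at ωB97M-V/def2-TZVP//B3LYP-D3(BJ)/def2-SVP in the gas phase, came out 0.4 kcal/mol too large, which counts as a hit. From one member to the other, the barrier in electronic energy above the separated molecules at ωB97M-V/def2-TZVP//B3LYP-D3(BJ)/def2-SVP in the gas phase of the acetoxy member lies 5.6 kcal/mol above that of the formyl member.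

Now I go to the transition states, one bond at a time. Bond orders are Wiberg bond orders in the IAO basis, at B3LYP-D3(BJ)/def2-SVP. The varied group sits on C4. I take C6-C4 now. The share of its change in bond order that C6-C4 has made at the transition state of the formyl member, 19%, is smaller than that at the transition state of the acetoxy member, 26%.

I move on to the other forming bond, C8-C7. C8-C7 has made 31% of its change in bond order at the transition state of the formyl member, and C8-C7 has made 26% of its change in bond order at the transition state of the acetoxy member. I want both bonds in one view. The mean share of their change in bond order that the two forming bonds have made at the transition state of the formyl member, 25%, and that at the transition state of the acetoxy member, 26%, are about the same. At the transition state of the acetoxy member, C6-C4 and C8-C7 are about equally far along.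

How evenly do the two bonds change? The synchronicity at the transition state of the formyl member, 0.75, is smaller than that at the transition state of the acetoxy member, 1.00. Where on the path does the saddle point sit? The transition state is early in both members. Where does the step end? The reaction energy in electronic energy between the separate, relaxed molecules of the two sides at ωB97M-V/def2-TZVP//B3LYP-D3(BJ)/def2-SVP in the gas phase for the formyl member, -70.8 kcal/mol, is higher than that for the acetoxy member, -74.1 kcal/mol.

One check on the barriers remains for me. The barrier in electronic energy above the separated molecules at B3LYP-D3(BJ)/def2-SVP in the gas phase for the formyl member, 3.3 kcal/mol, is lower than that for the acetoxy member, 8.8 kcal/mol.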